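`C[SiH2:8][CH2:6]/[CH:5]=[CH:3]/c1ccc(F)cc1>>C[SiH2:8][C@H:3](c1ccc(F)cc1)[CH:5]=[CH2:6]`

`C[SiH2:8][CH2:6]/[CH:5]=[CH:3]/c1ccc(C(F)(F)F)cc1>>C[SiH2:8][C@@H:3](c1ccc(C(F)(F)F)cc1)[CH:5]=[CH2:6]`

As drawn, from left to right, either reaction is a 1,3-silyl shift of an allylsilane.

The 4-fluorophenyl member and the 4-(trifluoromethyl)phenyl member share the same three-carbon chain. C6 is a methylene carbon bonded to Si8, a silicon atom that also carries one methyl group and two hydrogens. C6 is joined to C5, and C5 is joined by a trans double bond to C3, which bears one hydrogen and an aryl ring. In both reactions the new bond is Si8-C3 and the bond that breaks is Si8-C6. As drawn, C5-C3 drops to a single bond and C6-C5 rises to a double bond.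

One group differs between the two reactions: the substituent at the para position of the aryl ring. It is a fluorine atom in the 4-fluorophenyl member and a trifluoromethyl group in the 4-(trifluoromethyl)phenyl member. The ring itself is attached to C3, an atom that gains a bond. The varied group lies further off, on the ring carbon opposite the one bonded to C3.

In each product, C3 carries Si8, the aryl ring, one hydrogen and C5, and it is a stereocentre. C5 and the methylene carbon C6 form a terminal vinyl group, and the methylsilyl group now stands on C3.

Gaps of 1.0 kcal/mol or less are left uncalled; the geometries come from the gas phase for both media; a barrier means, for both members, the height above the reactant at its lowest located minimum; all barriers here are electronic energies from one level, B3LYP-D3(BJ)/def2-SVP.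

In the gas phase one finds a barrier of 47.9 kcal/mol for the 4-fluorophenyl member and of 46.8 kcal/mol for the 4-(trifluoromethyl)phenyl member; the gap is 1.1 kcal/mol, and the lower barrier is the 4-(trifluoromethyl)phenyl member's.

In a conductor-like polarizable continuum model of toluene the barrier is 47.3 kcal/mol for the 4-fluorophenyl member and 46.1 kcal/mol for the 4-(trifluoromethyl)phenyl member; the gap is 1.2 kcal/mol, and the lower barrier is the 4-(trifluoromethyl)phenyl member's.

Between the gas phase and the conductor-like model of toluene the two barriers move by -0.6 kcal/mol (the 4-fluorophenyl member) and -0.7 kcal/mol (the 4-(trifluoromethyl)phenyl member); the 4-(trifluoromethyl)phenyl member's barrier less the 4-fluorophenyl member's makes a gap of -1.1 kcal/mol before the change and of -1.2 kcal/mol after, a move of 0.1 kcal/mol.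

Among 245 counted pairs that 186 reactions of the class form, by size, the median move is 0.6 kcal/mol for a barrier and 0.2 kcal/mol for a gap, and eight gaps of ten move by 0.5 kcal/mol or less; among the 158 pairs with a called gap in the gas phase the order is the same in the conductor-like model of toluene for 154, the other way round for none and too close to call for 4; the count holds this pair too.

Where a further pair of the class comes in, what the gap is in the gas phase serves as the estimate in the conductor-like model of toluene, and 0.5 kcal/mol is what eight of ten keep within; a barrier by itself moves by 0.6 kcal/mol in the median, at least twice as far as a gap (0.2 kcal/mol); how true the continuum model is lies outside these numbers.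

Here the gap moves by 0.1 kcal/mol and so lies within the 0.5 kcal/mol that eight of ten keep; the pair's order holds: the 4-(trifluoromethyl)phenyl member has the lower barrier in the gas phase and in the conductor-like model of toluene.

How often such an estimate holds was counted on some computed cases of the class; for further cases it may hold less often.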